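I start from the drawing: `[OH:1][CH3:8].C=[C:6](C)[O:2]O>>[O:1]=[CH2:8].O[OH:2].C=[CH:6]C`. On the left, O1 carries H1 and sits on C8, and C8 also carries H8. In the other molecule, C6 bears a methyl group and a methylene end joined by a double bond. O2 sits on C6 and links it to a hydroxyl oxygen. Now I follow the hydrogens. H8 ends up on C6, so H8-C6 forms and C8-H8 breaks. H1 ends up on O2, so H1-O2 forms and O1-H1 breaks. C6-O2 breaks too, which frees the peroxide unit from the carbon skeleton. C8-O1 rises to a double bond. I count two bonds forming and three breaking, all in the same step.

I place the atoms at the saddle point. There the reacting atoms C8, H8, C6, O2, H1 and O1 form a ring of six atoms. The saddle point and the minima on both sides were optimised at B3LYP-D3(BJ)/def2-SVP. Every other level here is a single point on those geometries. So I have three questions. How high is this saddle point? What does each other level give for it? Where do the products stand?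

Unless something else is named, an energy here is an electronic energy at B3LYP-D3(BJ)/def2-SVP in the gas phase, and a barrier is counted from the separated molecules. The calculation finds a barrier of 63.6 kcal/mol in electronic energy above the separated molecules at B3LYP-D3(BJ)/def2-SVP in the gas phase. Next I keep the basis set and the geometries, and I take the name without its added term. That single point gives a barrier of 68.9 kcal/mol in electronic energy above the separated molecules at B3LYP/def2-SVP//B3LYP-D3(BJ)/def2-SVP in the gas phase. Then I change both the functional and the basis set. This single point comes to a barrier of 78.5 kcal/mol in electronic energy above the separated molecules at M06-2X/def2-TZVP//B3LYP-D3(BJ)/def2-SVP in the gas phase.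

Now the reaction energies, in the same order of levels. I start with a 20.3 kcal/mol reaction energy in electronic energy between the separate, relaxed molecules of the two sides at B3LYP-D3(BJ)/def2-SVP in the gas phase. Next stands an 18.1 kcal/mol reaction energy in electronic energy between the separate, relaxed molecules of the two sides at B3LYP/def2-SVP//B3LYP-D3(BJ)/def2-SVP in the gas phase. Last comes a 20.8 kcal/mol reaction energy in electronic energy between the separate, relaxed molecules of the two sides at M06-2X/def2-TZVP//B3LYP-D3(BJ)/def2-SVP in the gas phase.

One thing remains: each barrier set against the level of the geometry. I take the same order again. In electronic energy in the gas phase, the change from B3LYP-D3(BJ)/def2-SVP to B3LYP/def2-SVP//B3LYP-D3(BJ)/def2-SVP raises the barrier, counted from the separated molecules, by 5.2 kcal/mol. In electronic energy in the gas phase, the change from B3LYP-D3(BJ)/def2-SVP to M06-2X/def2-TZVP//B3LYP-D3(BJ)/def2-SVP raises the barrier, counted from the separated molecules, by 14.9 kcal/mol.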